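`C[C@@H:2]1[CH2:4][C:3]([N+](=O)[O-])=[N:6]1`

How far has the C4-C2 bond stretched at the saddle point of the step `C[C@@H:2]1[CH2:4][C:3]([N+](=O)[O-])=[N:6]1>>C/[CH:2]=[N:6]\[C:3]([N+](=O)[O-])=[CH2:4]`, and what does the passage cost?

The step drawn here, read from left to right, is a four-electron ring opening of a 1-azetine.

The reactant is a four-membered ring of three carbons and one nitrogen. Around that ring, C2 carries the methyl group, C3 carries the nitro group, and C4 is a methylene lying between them. N6 closes the ring, with a single bond to C2 and a double bond to C3. Reading across to the product, C4-C2 breaks, C4-C3 rises to a double bond, N6-C2 rises to a double bond, and C3-N6 drops to a single bond. No new bond forms between atoms that were apart, so the ring opens to a chain. The methyl group stays on C2 and the nitro group stays on C3, and C4 becomes a methylene end.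

Three questions stay open. How long is C4-C2 at the transition state? How far have the other three bonds moved by then? What happens to the charge at the two ends of the breaking bond?

By bond order is meant the Wiberg bond order in the IAO basis, by charge the IAO charge, at B3LYP-D3(BJ)/def2-SVP. The calculation has C4-C2 measuring 1.57 Å at the reactant end of the path and C4-C2 measuring 2.17 Å at the transition state. The breaking bond has a C4-C2 bond order of 0.52, and C4-C2 stands at 48% of its change in bond order. Around the ring, the same structure has a C4-C3 bond order of 1.33, an N6-C2 bond order of 1.32 and a C3-N6 bond order of 1.54. This is a central transition state, and the path has a single stage.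

Now the two ends of the breaking bond. One end has a charge of -0.29 e on C4 at the reactant end of the path and a charge of -0.35 e on C4 at the transition state. The other end has a charge of 0.04 e on C2 at the reactant end of the path and a charge of 0.09 e on C2 at the transition state.

How high is the climb to this point? The level is ωB97X-D/def2-TZVP//B3LYP-D3(BJ)/def2-SVP in the gas phase and the energies are given in free energy (low modes after Grimme, 1 atm), unless something else is named; a barrier is counted from the reactant at its lowest located minimum. Keeping the structures of the saddle point and of the minima on both sides as B3LYP-D3(BJ)/def2-SVP gave them, the barrier in free energy (low modes after Grimme, 1 atm) above the reactant at its lowest located minimum in the gas phase is 35.2 kcal/mol at B3LYP-D3(BJ)/def2-SVP, 39.9 kcal/mol at M06-2X/6-31G(d), 38.6 kcal/mol at M06-2X/def2-TZVP, 38.8 kcal/mol at ωB97M-V/def2-TZVP and 39.9 kcal/mol at ωB97X-D/def2-TZVP.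

Does a continuum solvent move this barrier? Going from the gas phase to the SMD (solvation model based on density) continuum model of acetonitrile at B3LYP-D3(BJ)/def2-SVP, in electronic energy, moves the barrier, counted from the reactant at its lowest located minimum, by 0.8 kcal/mol, which counts as about the same. Going from the gas phase to the SMD (solvation model based on density) continuum model of toluene at B3LYP-D3(BJ)/def2-SVP, in electronic energy, moves the barrier, counted from the reactant at its lowest located minimum, by 1.0 kcal/mol, which counts as about the same.

Where does the step end? The open chain `C=C(/N=C\C)[N+](=O)[O-]` comes out with a reaction energy of -4.6 kcal/mol in free energy (low modes after Grimme, 1 atm) between the separate, relaxed molecules of the two sides at ωB97X-D/def2-TZVP//B3LYP-D3(BJ)/def2-SVP in the gas phase.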